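Which groups sit on or next to the reacting atoms of `COC(=O)[C:8](/[CH:7]=[N:6]/CC(C)C)=[N+:5]=[N-:2]>>COC(=O)[c:8]1[cH:7][n:6](CC(C)C)[n:2][n:5]1`?

The step drawn here, read from left to right, is a ring closure of an alpha-diazoimine to a 1,2,3-triazole.

C8 carries the methyl ester group and the diazo group. The middle nitrogen of that group, N5, has the formal positive charge, and its end nitrogen, N2, has the formal negative charge. C8 is also joined to C7, a carbon with one hydrogen. C7 is the carbon of the imine, doubly bonded to N6, and N6 carries the isobutyl group.

Which atoms can meet? N2 and N6 stand at the two ends of the chain N2, N5, C8, C7, N6.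

What is new in the product? N6-N2 forms and closes a ring of five atoms. With that ring written in localised bonds, C7-C8 rises to a double bond, and N6-C7 and N5-C8 each drop to a single bond.

What does each nitrogen bear now? N6 bears the isobutyl group, C7 and N2. N2 and N5 carry no formal charge in the product.

On geometries from B3LYP-D3(BJ)/def2-SVP throughout: electronic energies in the gas phase, with barriers from the reactant at its lowest located minimum. +2.4 kcal/mol: by so much this step's barrier moves from B3LYP-D3(BJ)/def2-SVP, 7.0 kcal/mol, to ωB97M-V/def2-TZVP, 9.4 kcal/mol. Eight of ten of the 80 steps of its class computed alike show a move between +0.4 kcal/mol and +2.6 kcal/mol, with a median of +2.0 kcal/mol: this step lies inside that span. For a next step computed alike expect the barrier at ωB97M-V/def2-TZVP within 1.6 kcal/mol of its barrier at B3LYP-D3(BJ)/def2-SVP plus the class's median: eight of ten or more of the counted steps lay inside. Left as it stands, this step's 7.0 kcal/mol at B3LYP-D3(BJ)/def2-SVP lies 2.4 kcal/mol from its barrier at ωB97M-V/def2-TZVP; with the median added the sum reads 9.0 kcal/mol and misses by 0.4 kcal/mol: within the allowance. The 80 steps counted include this step.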